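`C[CH2:8][C@@H:5](CC(F)(F)F)[N+:1](C)(C)[O-:3]>>C/[CH:8]=[CH:5]/CC(F)(F)F.C[N:1](C)[OH:3]`

`CCC[C@@H:5]([CH2:8]C)[N+:1](C)(C)[O-:3]>>CCC/[CH:5]=[CH:8]/C.C[N:1](C)[OH:3]`

Read from left to right, both reactions drawn here are of one class: each is a Cope elimination.

What stays the same in both reactions is the reacting core. In the trifluoromethyl member and in the ethyl member alike, the reactant is a tertiary amine oxide: N1 carries a formal positive charge, two methyl groups and the carbon C5, and it is bonded to O3, which bears the formal negative charge. C5 is also bonded to C8, and C8 carries a methyl group and the hydrogen H8. In the drawn step the H8-O3 bond forms, while the H8-C8 bond and the C5-N1 bond break. The C8-C5 bond rises to a double bond.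

The one group that is changed lies on the remaining substituent of C5, a methylene carbon without a label. That methylene bears the trifluoromethyl group in the trifluoromethyl member and the ethyl group in the ethyl member. The changed group thus sits not on a reacting atom but on a neighbour of one: a single methylene separates it from C5.

Each reaction gives two products. One is dimethylhydroxylamine, the same molecule for both members. The other is an alkene drawn trans: a chain of five carbons ending in the trifluoromethyl group for the trifluoromethyl member, and an unbranched chain of six carbons for the ethyl member.

No lower barrier is named where the two lie within 1.0 kcal/mol; both kinds of energy are computed on one set of geometries, optimised at B3LYP-D3(BJ)/def2-SVP, with the harmonic frequencies from there; the level B3LYP-D3(BJ)/def2-SVP and the gas phase apply to every barrier here; for either member a barrier is the height above the reactant at its lowest located minimum; a zero-point-corrected energy holds the electronic energy and the zero-point energy of the harmonic vibrations.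

In electronic energy the calculation gives 17.3 kcal/mol for the trifluoromethyl member and 16.2 kcal/mol for the ethyl member: the two lie 1.1 kcal/mol apart, and the ethyl member has the lower barrier.

In the zero-point-corrected energy one finds a barrier of 13.0 kcal/mol for the trifluoromethyl member and of 11.7 kcal/mol for the ethyl member, a gap of 1.3 kcal/mol with the ethyl member as the lower.

The change from electronic energy to the zero-point-corrected energy moves the trifluoromethyl member's barrier by -4.3 kcal/mol and the ethyl member's by -4.5 kcal/mol; the gap between the two, counted as the ethyl member's barrier less the trifluoromethyl member's, changes from -1.1 kcal/mol to -1.3 kcal/mol, by 0.2 kcal/mol.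

With 65 pairs of 82 reactions of this class counted, the median size of a barrier's move is 4.3 kcal/mol, that of a gap's move 0.4 kcal/mol; 0.7 kcal/mol or less is the move of eight gaps in ten; of the 57 pairs whose gap is called in electronic energy, the order in the zero-point-corrected energy is the same in 56, the reverse in none and too close to call in 1; this pair is one of those counted.

Turning to a further pair of the class, the gap in the zero-point-corrected energy is estimated as the gap in electronic energy, plus or minus 0.7 kcal/mol in eight cases of ten; a single barrier is another matter: its median move, 4.3 kcal/mol, is at least twice the gap's, 0.4 kcal/mol; none of these numbers says how accurate the harmonic treatment is.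

The gap of this pair moves by 0.2 kcal/mol, which lies within the 0.7 kcal/mol that covers eight cases of ten; the order of the two holds, with the ethyl member the lower in electronic energy as in the zero-point-corrected energy.

How often such an estimate holds was counted on some computed cases of the class; for further cases it may hold less often.

On the same geometries the more reliable ωB97M-V/def2-TZVP gives electronic barriers of 26.7 kcal/mol for the trifluoromethyl member and 26.5 kcal/mol for the ethyl member.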